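We begin at the reactant end of the path, with two molecules on the whiteboard and every bond as drawn. Let us write the whole step out, with labels on the reacting atoms: `C=C/[CH:9]=[N+:8](/C)[O-:4].CCO[C:5](C)=[CH2:1]>>C=C[C@H:9]1[N:8](C)[O:4][CH2:1][C@:5]1(C)OCC`. As drawn, from left to right, this step is a 1,3-dipolar cycloaddition of a nitrone to an alkene.

We take the left-hand molecule, `C=C/[CH:9]=[N+:8](/C)[O-:4]`, atom by atom. C9 carries a vinyl group and one hydrogen, and it is double-bonded to N8. N8 carries the formal positive charge and a methyl group, and O4, attached to N8, carries the formal negative charge. Its partner is `CCO[C:5](C)=[CH2:1]`. Here C5 carries a methyl group and an ethoxy group, and C1 is the methylene end of the double bond to C5.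

On the right we have `C=C[C@H:9]1[N:8](C)[O:4][CH2:1][C@:5]1(C)OCC`, which holds a five-membered ring made of C9, N8, O4, C1 and C5. Two bonds form, C9-C5 and O4-C1. C9-N8 drops to a single bond, and C5-C1 drops to a single bond. The formal charges on N8 and O4 are gone from the drawing. N8 keeps its methyl group and sits between C9 and O4 in the ring. C1 is now a ring methylene between O4 and C5. C5 has four neighbours other than hydrogen: C9, C1, the methyl carbon and the ethoxy oxygen. The vinyl group stays on C9.

Those are the structures, and now we walk the path. For the walk, what follows is electronic energy at B3LYP-D3(BJ)/def2-SVP in the gas phase, with each barrier counted from the complex of the two partners, wherever nothing else is named. We also fix one term: by bond order is meant the Wiberg bond order in the IAO basis, by charge the IAO charge.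

We keep our eyes on the pair C9-C5 and O4-C1 as we go. At 49% of the stretch of the path in which the bonds change, the electronic energy at B3LYP-D3(BJ)/def2-SVP in the gas phase is 23.8 kcal/mol above the complex of the two partners, with C9-C5 at 2.22 Å (bond order 0.34), O4-C1 at 2.01 Å (0.40).

Where does the transition state lie? The transition state comes at 53% of the stretch of the path in which the bonds change. How high is it? The calculation gives a 24.0 kcal/mol barrier at B3LYP-D3(BJ)/def2-SVP in the gas phase, in electronic energy, above the complex of the two partners. Beside it we set a 26.3 kcal/mol barrier at ωB97M-V/def2-TZVP//B3LYP-D3(BJ)/def2-SVP in the gas phase, in electronic energy, above the complex of the two partners.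

How far have C9-C5 and O4-C1 come at that saddle point? At the transition state the two forming bonds stand, on average, at 45% of their change in bond order; under 40% counts as early and over 60% as late, so it is central; the per cent of the stretch measures something else, the place on the way.

Do the two new bonds change together or one after the other? Along the path O4-C1 and C9-C5 change together. The path runs in one stage.

At what place on the stretch is each bond midway through its change? C9-C5 reaches half of its change at 59% of the stretch of the path in which the bonds change, and O4-C1 reaches half of its change at 56% of that stretch.

Then we return to C9-C5 and O4-C1 once more. At 96% of the stretch of the path in which the bonds change, the electronic energy at B3LYP-D3(BJ)/def2-SVP in the gas phase is 0.8 kcal/mol below the complex of the two partners, with C9-C5 at 1.71 Å (bond order 0.85), O4-C1 at 1.54 Å (0.90).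

From the point at 96% of that stretch the energy has 7.6 kcal/mol yet to fall to the minimum at the product end of the path. The calculation gives a -8.4 kcal/mol reaction energy at B3LYP-D3(BJ)/def2-SVP in the gas phase, in electronic energy, between the minima at the two ends of the path. B3LYP-D3(BJ)/def2-SVP puts this step's reaction energy too high: on the same geometries ωB97M-V/def2-TZVP gives -17.4 kcal/mol.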